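In `[CH:9]#[N+:8][CH2-:6].C[C:5](C1CC1)=[CH2:2]>>C[C@@:5]1(C2CC2)[CH2:6][N:8]=[CH:9][CH2:2]1`, what do you have to make and break? C9-C2 and C6-C5 are the new bonds, C2-C5 drops to a single bond, and no pair of atoms parts company entirely. As drawn, from left to right, this step is a 1,3-dipolar cycloaddition of a nitrile ylide to an alkene. What is the molecule on the left? It is the ylide `[CH:9]#[N+:8][CH2-:6]`: C9 carries one hydrogen and a triple bond to N8, N8 carries the formal positive charge, and C6, a methylene end, carries the formal negative charge. And its partner? That is the alkene `[CH2:2]=[C:5](C)C1CC1`, with a methylene end at C2, while C5 bears a methyl group and a cyclopropyl group. On the right you find `C[C@:5]1(C2CC2)[CH2:2][CH:9]=[N:8][CH2:6]1`, a neutral five-membered ring of C5, C6, N8, C9 and C2. In that ring, N8 has a double bond to C9. C5 now bonds to four carbons, two of them ring atoms, and is drawn as a stereocentre.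

By reaction energy is meant the difference between the separate, relaxed molecules of the two sides; the energies are electronic, in the gas phase; the geometries come from B3LYP-D3(BJ)/def2-SVP and stay the same at both levels. This step's reaction energy reads -67.8 kcal/mol at B3LYP-D3(BJ)/def2-SVP and -74.5 kcal/mol at ωB97M-V/def2-TZVP; that is a shift of -6.7 kcal/mol. Within the class, over 262 counted steps, the shift has its median at -6.6 kcal/mol; -7.9 kcal/mol to -5.8 kcal/mol holds eight of ten; among those counted, this step lies inside that span. On a further step of the class, the estimate of the reaction energy at ωB97M-V/def2-TZVP is the value at B3LYP-D3(BJ)/def2-SVP less 6.6 kcal/mol; 1.3 kcal/mol is the margin, that span's farthest reach from its median; it is the shift's spread that the margin measures: how near either level comes to the true value is another matter. For this step the rule yields -67.8 kcal/mol less 6.6 kcal/mol, that is -74.4 kcal/mol, against -74.5 kcal/mol at ωB97M-V/def2-TZVP; the two values lie 0.1 kcal/mol apart, inside the margin.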